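What can be trusted from the drawing alone? The step is drawn as `O=Cc1cccc([C:9]#[N+:5][S-:2])c1.Br[C:3]#[CH:6]>>O=Cc1cccc(-[c:9]2[n:5][s:2][cH:6][c:3]2Br)c1`. In `O=Cc1cccc([C:9]#[N+:5][S-:2])c1`, C9 carries a benzene ring with an aldehyde group in the meta position. C9 is triply bonded to N5, which bears a formal positive charge, and S2 at the end of the chain bears a formal negative charge. In `[CH:6]#[C:3]Br`, C3 carries the bromine and C6 carries a hydrogen. Two bonds form, C9-C3 and S2-C6. The product `O=Cc1cccc(-c2nscc2Br)c1` holds a five-membered ring with nitrogen and sulfur side by side.

As drawn, from left to right, this step is a 1,3-dipolar cycloaddition of a nitrile sulfide to an alkyne.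

How high is the barrier of this step? And what has to be known before one figure for it means anything: which kind of energy, which level, which medium? The convention comes ahead of the figure: unless something else is named, an energy here is an electronic energy at ωB97M-V/def2-TZVP on geometries from B3LYP-D3(BJ)/def2-SVP in the gas phase, and a barrier is counted from the separated molecules. On that footing, the saddle point stands with a barrier of 10.7 kcal/mol in electronic energy above the separated molecules at ωB97M-V/def2-TZVP//B3LYP-D3(BJ)/def2-SVP in the gas phase.

Does vibration disturb that figure? With the zero-point term counted, the calculation arrives at a barrier of 11.0 kcal/mol in electronic energy with zero-point energy above the separated molecules at ωB97M-V/def2-TZVP//B3LYP-D3(BJ)/def2-SVP in the gas phase.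

The enthalpy of activation is the heat taken up at constant pressure in going from the reactants to the transition state, with the thermal motion of the molecules counted in. This step has a barrier of 10.8 kcal/mol in enthalpy above the separated molecules at ωB97M-V/def2-TZVP//B3LYP-D3(BJ)/def2-SVP in the gas phase.

What does free energy say? The saddle point now carries a barrier of 21.7 kcal/mol in free energy (harmonic, 1 atm) above the separated molecules at ωB97M-V/def2-TZVP//B3LYP-D3(BJ)/def2-SVP in the gas phase. Does the treatment of the low modes count? The answer is a barrier of 22.7 kcal/mol in free energy (low modes after Grimme, 1 atm) above the separated molecules at ωB97M-V/def2-TZVP//B3LYP-D3(BJ)/def2-SVP in the gas phase. And the standard state? Changing it leaves the step with a barrier of 19.8 kcal/mol in free energy (harmonic, 1 M) above the separated molecules at ωB97M-V/def2-TZVP//B3LYP-D3(BJ)/def2-SVP in the gas phase. Its companion is a barrier of 20.8 kcal/mol in free energy (low modes after Grimme, 1 M) above the separated molecules at ωB97M-V/def2-TZVP//B3LYP-D3(BJ)/def2-SVP in the gas phase.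

What if the geometries stay and only the method for the energy changes? With the saddle point and the minima on both sides kept as optimised at B3LYP-D3(BJ)/def2-SVP, the barrier in electronic energy above the separated molecules in the gas phase comes to 7.2 kcal/mol at B3LYP-D3(BJ)/def2-SVP, 15.5 kcal/mol at B3LYP/6-31G(d), 7.1 kcal/mol at B3LYP-D3(BJ)/6-31G(d), 9.1 kcal/mol at B3LYP-D3(BJ)/def2-TZVP and 10.7 kcal/mol at ωB97M-V/def2-TZVP.

Each of these needs checking against the geometry's own level. Taken one at a time, in electronic energy in the gas phase, the change from B3LYP-D3(BJ)/def2-SVP to B3LYP/6-31G(d)//B3LYP-D3(BJ)/def2-SVP raises the barrier, counted from the separated molecules, by 8.3 kcal/mol. Then, in electronic energy in the gas phase, the change from B3LYP-D3(BJ)/def2-SVP to B3LYP-D3(BJ)/6-31G(d)//B3LYP-D3(BJ)/def2-SVP moves the barrier, counted from the separated molecules, by 0.1 kcal/mol, which counts as about the same. The remaining comparison is this one: in electronic energy in the gas phase, the change from B3LYP-D3(BJ)/def2-SVP to B3LYP-D3(BJ)/def2-TZVP//B3LYP-D3(BJ)/def2-SVP raises the barrier, counted from the separated molecules, by 1.9 kcal/mol.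

One question is left on the barrier: what does a continuum around the molecules do to it? For the first solvent, going from the gas phase to a conductor-like polarizable continuum model of acetonitrile at B3LYP-D3(BJ)/def2-SVP, in electronic energy, raises the barrier, counted from the separated molecules, by 2.5 kcal/mol, and going from the gas phase to the SMD (solvation model based on density) continuum model of acetonitrile at B3LYP-D3(BJ)/def2-SVP, in electronic energy, raises the barrier, counted from the separated molecules, by 2.4 kcal/mol. For the second, going from the gas phase to a conductor-like polarizable continuum model of toluene at B3LYP-D3(BJ)/def2-SVP, in electronic energy, raises the barrier, counted from the separated molecules, by 1.2 kcal/mol, and going from the gas phase to the SMD (solvation model based on density) continuum model of toluene at B3LYP-D3(BJ)/def2-SVP, in electronic energy, raises the barrier, counted from the separated molecules, by 1.8 kcal/mol.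

Where does the step lead?

The path has a reaction energy of -76.4 kcal/mol in electronic energy between the minima at the two ends of the path at B3LYP-D3(BJ)/def2-SVP in the gas phase.

The step ends with a reaction energy of -85.2 kcal/mol in electronic energy between the minima at the two ends of the path at ωB97M-V/def2-TZVP//B3LYP-D3(BJ)/def2-SVP in the gas phase.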